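How high is the barrier of this step, and how far does the number differ from one level of theory to the next when the optimised structures stay as they are?

The bonds that have to change are read off the reaction as drawn, `O=[C:5]1[CH2:6][C@:3](c2ccco2)(C(F)(F)F)[O:2]1>>O=[C:5]=[O:2].FC(F)(F)[C:3](c1ccco1)=[CH2:6]`: C6-C5 and C3-O2 break, C6-C3 rises to a double bond, and O2-C5 rises to a double bond. The reactant `O=[C:5]1[CH2:6][C@:3](c2ccco2)(C(F)(F)F)[O:2]1` holds a four-membered ring of O2, C5, C6 and C3. C5 carries the carbonyl oxygen, C6 is a methylene group, and C3 bears the furan ring and the trifluoromethyl group. On the right stand `O=[C:5]=[O:2]`, in which C5 is bonded to O2 and to the oxygen it already carried, and the alkene `[CH2:6]=[C:3](c1ccco1)C(F)(F)F`, in which C3 keeps both its substituents and is joined to the methylene end C6.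

As drawn, from left to right, this step is a loss of carbon dioxide from a beta-lactone ([2+2] cycloreversion to an alkene).

The drawing gives no energy for the saddle point between these two sides. The saddle point and the minima on both sides were optimised at B3LYP-D3(BJ)/def2-SVP in the gas phase. Those structures are kept, and every other level here is a single point on them. What barrier does each of those levels give? What reaction energy comes with it? And how far does each barrier stand from the one at the level of the geometries?

Barriers are counted from the reactant at its lowest located minimum; unless something else is named they are given in electronic energy, in the gas phase, at B3LYP-D3(BJ)/def2-SVP.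

The starting value for this saddle point is a barrier in electronic energy above the reactant at its lowest located minimum at B3LYP-D3(BJ)/def2-SVP in the gas phase that comes to 29.5 kcal/mol. Across the whole step the calculation has a reaction energy in electronic energy between the separate, relaxed molecules of the two sides at B3LYP-D3(BJ)/def2-SVP in the gas phase that comes to -14.6 kcal/mol.

Three single points remain, taken in turn: two that share a functional, then one that shares its basis set with the second of those.

The saddle point of the first of these has a barrier in electronic energy above the reactant at its lowest located minimum at M06-2X/6-31G(d)//B3LYP-D3(BJ)/def2-SVP in the gas phase that comes to 41.2 kcal/mol. The step as a whole comes out with a reaction energy in electronic energy between the separate, relaxed molecules of the two sides at M06-2X/6-31G(d)//B3LYP-D3(BJ)/def2-SVP in the gas phase that comes to -8.4 kcal/mol. How far does that barrier stand from the starting value? Set against B3LYP-D3(BJ)/def2-SVP, M06-2X/6-31G(d)//B3LYP-D3(BJ)/def2-SVP raises the barrier, counted from the reactant at its lowest located minimum, by 11.7 kcal/mol, both in electronic energy in the gas phase.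

Now the basis set changes and the functional stays. The same saddle point then shows a barrier in electronic energy above the reactant at its lowest located minimum at M06-2X/def2-TZVP//B3LYP-D3(BJ)/def2-SVP in the gas phase that comes to 38.8 kcal/mol. For the two sides the calculation has a reaction energy in electronic energy between the separate, relaxed molecules of the two sides at M06-2X/def2-TZVP//B3LYP-D3(BJ)/def2-SVP in the gas phase that comes to -15.5 kcal/mol. And the distance from the starting value? Set against B3LYP-D3(BJ)/def2-SVP, M06-2X/def2-TZVP//B3LYP-D3(BJ)/def2-SVP raises the barrier, counted from the reactant at its lowest located minimum, by 9.3 kcal/mol, both in electronic energy in the gas phase.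

The remaining single point brings in the other functional on that basis set. Here the saddle point has a barrier in electronic energy above the reactant at its lowest located minimum at PBE0-D3(BJ)/def2-TZVP//B3LYP-D3(BJ)/def2-SVP in the gas phase that comes to 32.6 kcal/mol. The step ends with a reaction energy in electronic energy between the separate, relaxed molecules of the two sides at PBE0-D3(BJ)/def2-TZVP//B3LYP-D3(BJ)/def2-SVP in the gas phase that comes to -12.4 kcal/mol. What separates this barrier from the starting value? Set against B3LYP-D3(BJ)/def2-SVP, PBE0-D3(BJ)/def2-TZVP//B3LYP-D3(BJ)/def2-SVP raises the barrier, counted from the reactant at its lowest located minimum, by 3.1 kcal/mol, both in electronic energy in the gas phase.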